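Notes to self on what "the barrier" of this cycloaddition means. Start from the drawing: `C/[N+:8]([CH2-:2])=[CH:4]\C#N.O=[N+]([O-])[CH:9]=[CH2:6]>>C[N:8]1[CH2:2][CH2:6][C@@H:9]([N+](=O)[O-])[C@@H:4]1C#N`. In `[CH2-:2]/[N+:8](C)=[CH:4]/C#N` the positively charged N8 carries a methyl group and sits between two carbons: C2, a bare methylene end with the formal negative charge, and C4, which bears a cyano group. In `[CH2:6]=[CH:9][N+](=O)[O-]` the alkene carbon C9 bears the nitro group and C6 is an unsubstituted methylene end. The product `C[N:8]1[CH2:2][CH2:6][C@@H:9]([N+](=O)[O-])[C@@H:4]1C#N` is a five-membered ring with the cyano and nitro groups on neighbouring carbons. To get there, C4-C9 forms and C2-C6 forms, and C9-C6 and N8-C4 each drop to a single bond. The saddle point located for this is the exo one.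

The questions I want answered: How high is the saddle point? Counted from where? And how does that number move when the level or the medium is changed on the same geometries?

Convention for these notes: the level is ωB97M-V/def2-TZVP//B3LYP-D3(BJ)/def2-SVP in the gas phase and the energies are given in electronic energy, unless something else is named; a barrier is counted from the separated molecules.

With that zero, the calculation finds a -5.0 kcal/mol barrier in electronic energy above the separated molecules at ωB97M-V/def2-TZVP//B3LYP-D3(BJ)/def2-SVP in the gas phase. The sign is the thing to remember here, and it sends me to the other starting point. The two partners form a complex on the way in, and from that minimum the same saddle point shows a 1.1 kcal/mol barrier in electronic energy above the complex of the two partners at ωB97M-V/def2-TZVP//B3LYP-D3(BJ)/def2-SVP in the gas phase. Same saddle point, two numbers, both correct; always write down which zero is meant.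

How far apart do the two zeros lie at the level of the geometry itself? There, counted from the complex of the two partners the barrier in electronic energy at B3LYP-D3(BJ)/def2-SVP in the gas phase is 9.2 kcal/mol higher than counted from the separated molecules. One caution: in a basis of this size each partner borrows the other's basis functions once the two are close, which lowers the complex and the transition state by a few kcal/mol against the separated molecules (basis-set superposition).

Now the level of theory, going back to the separated molecules as zero. Side by side: keeping the structures of the saddle point and of the minima on both sides as B3LYP-D3(BJ)/def2-SVP gave them, the barrier in electronic energy above the separated molecules in the gas phase is -9.0 kcal/mol at B3LYP-D3(BJ)/def2-SVP, -9.3 kcal/mol at PBE0-D3(BJ)/def2-SVP, -7.0 kcal/mol at PBE0-D3(BJ)/def2-TZVP and -5.0 kcal/mol at ωB97M-V/def2-TZVP. Taking the shifts against the geometry's own level one at a time, in electronic energy in the gas phase, the change from B3LYP-D3(BJ)/def2-SVP to PBE0-D3(BJ)/def2-SVP//B3LYP-D3(BJ)/def2-SVP moves the barrier, counted from the separated molecules, by 0.3 kcal/mol, which counts as about the same. With the other basis, in electronic energy in the gas phase, the change from B3LYP-D3(BJ)/def2-SVP to PBE0-D3(BJ)/def2-TZVP//B3LYP-D3(BJ)/def2-SVP raises the barrier, counted from the separated molecules, by 2.0 kcal/mol.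

The medium comes at the end. What does a continuum do to the number? For the first solvent model, going from the gas phase to a conductor-like polarizable continuum model of toluene at B3LYP-D3(BJ)/def2-SVP, in electronic energy, moves the barrier, counted from the separated molecules, by 0.6 kcal/mol, which counts as about the same. For the second, going from the gas phase to a conductor-like polarizable continuum model of acetonitrile at B3LYP-D3(BJ)/def2-SVP, in electronic energy, moves the barrier, counted from the separated molecules, by 0.9 kcal/mol, which counts as about the same.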